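Notes to self on one diazo compound, one terminal alkyne, two orientations. The diazo partner is `C[C:9](C)=[N+:3]=[N-:8]`. C9 carries two methyl groups and is bonded to N3, and N3 is bonded to the terminal N8. As drawn, N3 has the formal positive charge and N8 the formal negative one. The alkyne is `CN(C)C(=O)C[C:5]#[CH:4]`. C4 is the terminal carbon with its hydrogen. C5 carries a methylene group, and that methylene leads on to the carbonyl carbon of the dimethylamide group.

Two bonds form on each path, and each path closes a five-membered ring. On the substituted carbon at nitrogen path, `C[C:9](C)=[N+:3]=[N-:8].CN(C)C(=O)C[C:5]#[CH:4]>>CN(C)C(=O)C[C:5]1=[CH:4][C:9](C)(C)[N:3]=[N:8]1`, C9-C4 and N8-C5 form. The ring of that product runs C5, C4, C9, N3, N8, and the carbon bearing the amide chain ends up bonded to N8. On the substituted carbon at carbon path, `C[C:9](C)=[N+:3]=[N-:8].CN(C)C(=O)C[C:5]#[CH:4]>>CN(C)C(=O)C[C:5]1=[CH:4][N:8]=[N:3][C:9]1(C)C`, C9-C5 and N8-C4 form. The ring of that product runs C5, C4, N8, N3, C9, and the carbon bearing the amide chain ends up bonded to C9. C9-N3 drops to a single bond in both products, and C4-C5 is drawn as a double bond in both.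

From these structures the forecaster reasoned that C9 would be the nucleophilic end of the diazo partner. It thought that the two methyl groups would add to that. The amide chain on C5 was expected to act as a slightly withdrawing alkyl substituent. The forecaster reasoned that the empty orbital of the alkyne would have its larger lobe on C4, and it reasoned that C9 should bond there. It also expected the two methyl groups to stay clear of the chain on C5 in that orientation. The forecaster expected that the substituted carbon at nitrogen path would have the lower barrier.

Energies are given in electronic energy at ωB97M-V/def2-TZVP//B3LYP-D3(BJ)/def2-SVP in the gas phase and a barrier is counted from the separated molecules, unless something else is named. Now the two barriers. The blind forecast that the substituted carbon at nitrogen path would have the lower barrier does not hold: the barrier in electronic energy above the separated molecules at ωB97M-V/def2-TZVP//B3LYP-D3(BJ)/def2-SVP in the gas phase on the substituted carbon at carbon path, 10.9 kcal/mol, and that on the substituted carbon at nitrogen path, 11.7 kcal/mol, are about the same.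

On to the saddle points, each with a ring of five reacting atoms. One of them has C9-C4 at 2.25 Å and N8-C5 at 2.39 Å at the transition state of the substituted carbon at nitrogen path. The other has C9-C5 at 2.34 Å and N8-C4 at 2.25 Å at the transition state of the substituted carbon at carbon path.

Side by side, the barrier in electronic energy above the separated molecules at ωB97M-V/def2-TZVP//B3LYP-D3(BJ)/def2-SVP in the gas phase of the substituted carbon at nitrogen path and that of the substituted carbon at carbon path lie 0.8 kcal/mol apart, which counts as about the same. The substituted carbon at carbon path and the substituted carbon at nitrogen path lie too close to name a winner.

What can be said about the two structures beyond that? Charges are IAO charges and bond orders are Wiberg bond orders in the IAO basis, at B3LYP-D3(BJ)/def2-SVP. Position along the path is the next question. The transition state is early in both paths. As for the two new bonds of one orientation, C9-C5 and N8-C4 are about equally far along at the transition state of the substituted carbon at carbon path.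

Now the charges, beginning with the carbon of the diazo partner. The charge on C9 at the transition state of the substituted carbon at carbon path, 0.03 e, and that at the transition state of the substituted carbon at nitrogen path, 0.04 e, are about the same. At its terminal nitrogen, the charge on N8 at the transition state of the substituted carbon at nitrogen path, -0.14 e, is more negative than that at the transition state of the substituted carbon at carbon path, -0.11 e. The alkyne carbons are worth writing down too. One saddle point carries a charge of -0.26 e on C4 at the transition state of the substituted carbon at nitrogen path and a charge of -0.07 e on C5. The other carries a charge of -0.25 e on C4 at the transition state of the substituted carbon at carbon path and a charge of -0.09 e on C5.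

What about the two products? The reaction energy in electronic energy between the separate, relaxed molecules of the two sides at ωB97M-V/def2-TZVP//B3LYP-D3(BJ)/def2-SVP in the gas phase on the substituted carbon at carbon path, -62.0 kcal/mol, and that on the substituted carbon at nitrogen path, -61.6 kcal/mol, are about the same.

One more pair of barriers belongs in these notes, from the method used for the geometries. The barrier in electronic energy above the separated molecules at B3LYP-D3(BJ)/def2-SVP in the gas phase on the substituted carbon at nitrogen path, 8.9 kcal/mol, is higher than that on the substituted carbon at carbon path, 7.0 kcal/mol.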